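The two partners are `CC[N+:1](=[CH2:8])[O-:2]` and `CO[C:9]#[CH:5]`. In the first, an ethyl group sits on N1, which bears the formal positive charge, O2 bears the formal negative charge, and C8 is a methylene end with no substituent. In the second, a methoxy group sits on C9 of the triple bond, while the terminal carbon C5 bears only a hydrogen. The atoms C8 and O2 are the two ends that must bond to the alkyne, and two orientations are open.

On the substituted carbon at oxygen path, `CC[N+:1](=[CH2:8])[O-:2].CO[C:9]#[CH:5]>>CC[N:1]1[CH2:8][CH:5]=[C:9](OC)[O:2]1`, C8-C5 and O2-C9 form, and the methoxy-bearing carbon ends up bonded to O2 in `CCN1CC=C(OC)O1`. On the substituted carbon at carbon path, `CC[N+:1](=[CH2:8])[O-:2].CO[C:9]#[CH:5]>>CC[N:1]1[CH2:8][C:9](OC)=[CH:5][O:2]1`, C8-C9 and O2-C5 form, and the methoxy-bearing carbon ends up bonded to C8 in `CC[N:1]1[CH2:8][C:9](OC)=[CH:5][O:2]1`. In both orientations C8-N1 drops to a single bond, C5-C9 drops from a triple to a double bond, and the reacting atoms form a ring of five atoms at the transition state.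

The forecaster reasoned that the ethyl group would not discriminate between the two orientations. The forecaster judged that the decision would rest on electronics. It reasoned that C8 would be the electrophilic end of the dipole and O2 the nucleophilic end. The forecaster argued that the methoxy group would push electron density onto C5 and leave C9 relatively electron-poor. Matching nucleophile to electrophile would then pair C8 with C5 and O2 with C9, whereas the other orientation would be mismatched at both ends. The forecaster thought that a methoxy-bearing carbon bonded to two oxygens would bring added stabilization. The forecaster expected that the substituted carbon at oxygen path would have the lower barrier, and that the gap between the two barriers would be clear rather than marginal.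

Energies are given in electronic energy at ωB97M-V/def2-TZVP//B3LYP-D3(BJ)/def2-SVP in the gas phase, unless something else is named, and a barrier is counted from the separated molecules. The blind forecast that the substituted carbon at oxygen path would have the lower barrier holds: the barrier in electronic energy above the separated molecules at ωB97M-V/def2-TZVP//B3LYP-D3(BJ)/def2-SVP in the gas phase on the substituted carbon at oxygen path, 11.4 kcal/mol, is lower than that on the substituted carbon at carbon path, 14.1 kcal/mol. On the size of the separation, the blind forecast of 4.0 kcal/mol for the gap by which the substituted carbon at oxygen path would lie below the other, both barriers taken in electronic energy above the separated molecules at ωB97M-V/def2-TZVP//B3LYP-D3(BJ)/def2-SVP in the gas phase, came out 1.3 kcal/mol too large, which counts as a hit. In the calculation, the barrier in electronic energy above the separated molecules at ωB97M-V/def2-TZVP//B3LYP-D3(BJ)/def2-SVP in the gas phase of the substituted carbon at carbon path lies 2.7 kcal/mol above that of the substituted carbon at oxygen path. The substituted carbon at oxygen path is favoured over the substituted carbon at carbon path, of the paths computed.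

A further pair of barriers stands beside these: the barrier in electronic energy above the separated molecules at B3LYP-D3(BJ)/def2-SVP in the gas phase on the substituted carbon at carbon path, 8.9 kcal/mol, is higher than that on the substituted carbon at oxygen path, 5.9 kcal/mol. For the products drawn above, the reaction energy in electronic energy between the separate, relaxed molecules of the two sides at ωB97M-V/def2-TZVP//B3LYP-D3(BJ)/def2-SVP in the gas phase on the substituted carbon at oxygen path, -61.3 kcal/mol, is lower than that on the substituted carbon at carbon path, -54.6 kcal/mol.

What do the two saddle points look like? The optimised structures give both forming bonds as lengths. One orientation shows 2.17 Å for C8-C5 and 2.25 Å for O2-C9 at the transition state of the substituted carbon at oxygen path. The other orientation shows 2.11 Å for C8-C9 and 2.25 Å for O2-C5 at the transition state of the substituted carbon at carbon path. Before anything is said on how far these changes have come, a definition is needed: by bond order is meant the Wiberg bond order in the IAO basis, by charge the IAO charge, at B3LYP-D3(BJ)/def2-SVP. The transition state is early in both paths.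

Now the charges, atom by atom. The two alkyne carbons on one path carry a charge of 0.19 e on C9 at the transition state of the substituted carbon at oxygen path and a charge of -0.36 e on C5. Their counterparts on the other path carry a charge of 0.10 e on C9 at the transition state of the substituted carbon at carbon path and a charge of -0.28 e on C5. At the methylene end of the dipole, the charge on C8 at the transition state of the substituted carbon at carbon path, -0.20 e, is more negative than that at the transition state of the substituted carbon at oxygen path, -0.17 e. At its oxygen end, the charge on O2 at the transition state of the substituted carbon at carbon path, -0.42 e, is more positive than that at the transition state of the substituted carbon at oxygen path, -0.49 e.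

Does the barrier go along with the charge on O2 at the transition state?

In this pair the lower barrier in electronic energy above the separated molecules at ωB97M-V/def2-TZVP//B3LYP-D3(BJ)/def2-SVP in the gas phase goes with the more negative charge on O2 at the transition state.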